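Student: In this reaction between `C#CCO` and `[H]/N=C/C=C`, where along the path do the hydrogen and the carbon skeleton move, and how high is the climb?

Tutor: Let us read the drawn structures to begin with. In the alcohol `C#[C:8][CH2:2][OH:1]` the methylene carbon C2 carries the hydroxyl oxygen O1 on one side and the inner alkyne carbon C8 on the other; H1 is the hydroxyl hydrogen. In the imine `[H]/[N:5]=[CH:6]/C=C` the nitrogen N5 is doubly bonded to C6, and C6 carries a vinyl group. The products are formaldehyde, `[CH2:2]=[O:1]`, and the amine `C#[C:8][CH:6]([NH2:5])C=C`. Two bonds form and two break. C8-C6 forms and H1-N5 forms. C2-C8 breaks and O1-H1 breaks. C2-O1 rises to a double bond, and C6-N5 drops to a single bond. At the transition state the reacting atoms O1, H1, N5, C6, C8 and C2 make a ring of six atoms.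

What would one expect from this alone? The forecaster reasoned that cutting C2-C8 should be the costly part, since it judged this a strong bond that would get no special help from the alkyne. It also expected the vinyl group to give up its conjugation with the imine as C6 turns tetrahedral. The forecaster thought formaldehyde would offer a weak driving force, so it expected a high barrier. On the sequence, the forecaster argued that hydrogen should move easily while the heavy atoms would trail. The nitrogen lone pair was expected to reach H1 at the outset, so that H1-N5 would change before O1-H1. The transition state was expected to be central. With proton motion expected to come before skeletal motion, the forecaster pictured a path that would run in two stages.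

Now we walk along the computed path. The conventions come at the start: the level is B3LYP-D3(BJ)/def2-SVP in the gas phase and the energies are given in electronic energy, unless something else is named; a barrier is counted from the complex of the two partners. Also, the bond orders are of Wiberg's kind, in the IAO basis and the charges are IAO charges.

Look at the hydroxyl hydrogen and at the gap between the two carbons that are to be joined: at 24% of the stretch of the path in which the bonds change the electronic energy at B3LYP-D3(BJ)/def2-SVP in the gas phase is 31.1 kcal/mol above the complex of the two partners, with C8-C6 at 2.15 Å (bond order 0.18), H1-N5 at 1.46 Å (0.25), C2-C8 at 1.57 Å (0.95), O1-H1 at 1.01 Å (0.64).

Next we ask where the top of the path is. The calculation places it like this: the transition state lies at 47% of the stretch of the path in which the bonds change. The saddle point stands for a barrier in electronic energy above the complex of the two partners at B3LYP-D3(BJ)/def2-SVP in the gas phase that comes to 46.1 kcal/mol. Single-point energies on the same geometries yield a barrier in electronic energy above the complex of the two partners at ωB97M-V/def2-TZVP//B3LYP-D3(BJ)/def2-SVP in the gas phase that comes to 51.8 kcal/mol. As for the height, the blind forecast of 40.0 kcal/mol for the barrier in electronic energy above the complex of the two partners at B3LYP-D3(BJ)/def2-SVP in the gas phase lies 6.1 kcal/mol under the calculated value. The blind forecast that the transition state would be central holds: judged by how far the bond changes have come, the transition state is central.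

Beyond the top, keep your eye on the carbon-carbon bond of the alcohol and on where H1 now sits: at 75% of the stretch of the path in which the bonds change the electronic energy at B3LYP-D3(BJ)/def2-SVP in the gas phase is 33.9 kcal/mol above the complex of the two partners, with C8-C6 at 1.62 Å (bond order 0.85), H1-N5 at 1.02 Å (0.83), C2-C8 at 2.02 Å (0.30), O1-H1 at 1.71 Å (0.08).

Do the bonds change one after the other? For the hydrogen and the skeleton, along the path H1-N5 changes before C2-C8. Likewise, along the path O1-H1 changes before C2-C8. Between the two bonds to H1, the blind forecast that H1-N5 would change before O1-H1 along the path stays open: the calculation does not settle it. On the overall form of the path, the forecast that the path would run in two stages does not hold: the path runs in one stage.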